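Notes to self on the formyl shift in `C#C[C@H](C=O)CO`. What the forecaster could see: the two drawn structures, the list of bonds that change, the level and the medium. What it could not see: any energy, any length, any bond order from the calculation.

The structures first. The labelled reaction is `O=[CH:2][C@H:6](CO)[C:7]#[CH:9]>>O=[CH:2][CH:9]=[C:7]=[CH:6]CO`. The aldehyde carbon is C2. It hangs on C6, which also carries the hydroxymethyl group and the alkyne carbon C7. The alkyne ends at C9, which bears a hydrogen. In the product `O=[CH:2][CH:9]=[C:7]=[CH:6]CO` the aldehyde carbon sits on C9 and the three carbons C6, C7 and C9 make an allene. So C6-C2 breaks and C2-C9 forms. The C6-C7 bond rises to a double bond. The C7-C9 bond is drawn triple on the left and double on the right. The reacting atoms C2, C6, C7 and C9 form a ring of four atoms at the transition state.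

Now the forecast, kept short. The forecaster pictured the formyl carbon bridging the two ends of the three-carbon frame in one event. It reasoned that such a bridge should be costly, because the migrating carbon would have to bond to both termini at once in a small ring. The forecaster thought that the carbonyl group could take up electron density during the shift, and it reasoned that this should cheapen the step compared with the shift of a plain alkyl group. The barrier was therefore expected to be high, yet somewhat under that of an unassisted alkyl shift. On geometry, the forecaster argued that the bridge should force the two partial bonds to similar lengths, with the forming one expected to be a bit longer than the breaking one. The forecaster judged that the product would profit from conjugation of allene and aldehyde, and it thought that this might pull the saddle point a little toward the reactant side. Its final guess for the position along the path was central.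

On to the calculation, geometry before energy. The breaking bond starts from C6-C2 measuring 1.53 Å at the reactant end of the path. The optimised saddle point has C6-C2 measuring 1.97 Å at the transition state. The forecast of 2.05 Å for C6-C2 was 0.08 Å too long, which counts as a hit. The other side of the bridge is the new bond, and there the structure shows C2-C9 measuring 1.94 Å. For that distance, the forecast of 2.15 Å for C2-C9 was 0.21 Å too long. For reference, the finished bond appears as C2-C9 measuring 1.49 Å at the product end of the path.

Next question: how far have the bonds come at the saddle point? A convention for my later self: by bond order is meant the Wiberg bond order in the IAO basis, by charge the IAO charge. The bridge carries a C2-C9 bond order of 0.45 at the transition state and a C6-C2 bond order of 0.45. Within the frame I find a C6-C7 bond order of 1.29 and a C7-C9 bond order of 2.22. In terms of progress, C2-C9 stands at 42% of its change in bond order, and C6-C2 stands at 55% of its change in bond order. As a single figure, the two forming and breaking bonds have made 48% of their change in bond order on average. The calculation also assigns a synchronicity of 0.86 at the transition state, and the path runs in one stage. Where that places the saddle point: the blind forecast that the transition state would be central holds: this is a central transition state.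

Charges on the migrating carbon, noted as a pair: the analysis gives C2 with a charge of 0.28 e at the reactant end of the path and C2 with a charge of 0.28 e at the transition state.

Finally the energies. Convention, stated one time: the level is B3LYP-D3(BJ)/def2-SVP in the gas phase and the energies are given in electronic energy, unless something else is named; a barrier is counted from the minimum at the reactant end of the path. Between the two ends the path has a reaction energy in electronic energy between the minima at the two ends of the path at B3LYP-D3(BJ)/def2-SVP in the gas phase that comes to -6.0 kcal/mol. The climb to the four-atom ring comes out as a 54.2 kcal/mol barrier in electronic energy above the minimum at the reactant end of the path at B3LYP-D3(BJ)/def2-SVP in the gas phase. Against that number, the blind forecast of 46.0 kcal/mol for the barrier in electronic energy above the minimum at the reactant end of the path at B3LYP-D3(BJ)/def2-SVP in the gas phase was 8.2 kcal/mol too low.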